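Question: for the step `C=C/[CH:8]=[N+:7](/C)[O-:2].COC[C:1](C)=[CH2:6]>>C=C[C@H:8]1[N:7](C)[O:2][C@:1](C)(COC)[CH2:6]1`, how high is the barrier at each level of theory on one set of optimised structures, and how far does the number differ from level to level?

Answer: two new bonds have to be made, C8-C6 and O2-C1. As drawn, no bond has to break outright. C8-N7 drops to a single bond, and C6-C1 drops to a single bond. In the nitrone, C8 carries the vinyl group and one hydrogen, while N7 carries a methyl group and O2. The formal charges stand on these two atoms, plus on N7 and minus on O2, and the product has none. In the alkene, C6 is the methylene end, and C1 carries a methyl group and a methoxymethyl group. In the product a ring of five atoms is closed: N7 is bonded to O2, O2 to C1, C1 to C6, C6 to C8 and C8 to N7.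

As drawn, from left to right, this step is a 1,3-dipolar cycloaddition of a nitrone to an alkene.

The saddle point of this step and the minima on both sides were optimised at B3LYP-D3(BJ)/def2-SVP in the gas phase. At that saddle point the reacting atoms form a ring of five atoms, and the arrangement is exo. Every other level in this answer is a single point on those same structures. Two things are open. How high is the barrier at the level of the geometry? And what number does each other level give on these structures?

Unless something else is named, barriers are counted from the separated molecules and given in electronic energy, in the gas phase, at B3LYP-D3(BJ)/def2-SVP. This step has a 10.3 kcal/mol barrier above the separated molecules, in electronic energy at B3LYP-D3(BJ)/def2-SVP in the gas phase.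

Now the single points. The calculation gives a 19.7 kcal/mol barrier above the separated molecules, in electronic energy at B3LYP/6-31G(d)//B3LYP-D3(BJ)/def2-SVP in the gas phase. Next comes a 20.0 kcal/mol barrier above the separated molecules, in electronic energy at B3LYP/def2-SVP//B3LYP-D3(BJ)/def2-SVP in the gas phase. The remaining single point yields a 16.1 kcal/mol barrier above the separated molecules, in electronic energy at B3LYP-D3(BJ)/def2-TZVP//B3LYP-D3(BJ)/def2-SVP in the gas phase.

What of the energy of the whole step, from the two molecules to the ring? The geometry's own level assigns it a -25.7 kcal/mol reaction energy between the separate, relaxed molecules of the two sides, in electronic energy at B3LYP-D3(BJ)/def2-SVP in the gas phase. The single points, in the same sequence, begin with a -19.6 kcal/mol reaction energy between the separate, relaxed molecules of the two sides, in electronic energy at B3LYP/6-31G(d)//B3LYP-D3(BJ)/def2-SVP in the gas phase. Then comes a -18.6 kcal/mol reaction energy between the separate, relaxed molecules of the two sides, in electronic energy at B3LYP/def2-SVP//B3LYP-D3(BJ)/def2-SVP in the gas phase. The sequence closes with a -18.2 kcal/mol reaction energy between the separate, relaxed molecules of the two sides, in electronic energy at B3LYP-D3(BJ)/def2-TZVP//B3LYP-D3(BJ)/def2-SVP in the gas phase.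

Now the shifts of the barrier against the geometry's own level, in the same sequence. With B3LYP-D3(BJ)/def2-SVP as the reference, B3LYP/6-31G(d)//B3LYP-D3(BJ)/def2-SVP gives a barrier, counted from the separated molecules, that is 9.4 kcal/mol higher, in electronic energy in the gas phase. The dispersion term has a shift of its own: at B3LYP-D3(BJ)/def2-SVP, in electronic energy, the D3(BJ) dispersion term lowers the barrier, counted from the separated molecules, by 9.7 kcal/mol. For the remaining single point, with B3LYP-D3(BJ)/def2-SVP as the reference, B3LYP-D3(BJ)/def2-TZVP//B3LYP-D3(BJ)/def2-SVP gives a barrier, counted from the separated molecules, that is 5.8 kcal/mol higher, in electronic energy in the gas phase. Outside that comparison, ωB97M-V/def2-TZVP, which benchmarks usually find more accurate, gives this step a barrier of 14.6 kcal/mol and a reaction energy of -32.1 kcal/mol on the same geometries.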